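The forecaster could see the two drawn molecules, the list of bonds that change, the method and the medium; no energy, length or bond order of the calculation was available to it. The reaction is `CC(=O)[C:1](C)=[N+:5]=[N-:7].[CH2:9]=[CH2:6]>>CC(=O)[C@@:1]1(C)[N:5]=[N:7][CH2:6][CH2:9]1`. To name the molecules, partner A is `CC(=O)[C:1](C)=[N+:5]=[N-:7]`, which bears C1, N5 and N7, and partner B is `[CH2:9]=[CH2:6]`, which bears C6 and C9. In partner A the carbon C1 carries an acetyl group and a methyl group and is joined to the diazo unit N5, N7. In the product C1 and N7 are tied to the two carbons of the former alkene, and the drawn product holds a ring of five atoms. Two bonds form, C1-C9 and N7-C6. The drawn structures also show that C9-C6 drops to a single bond and that C1-N5 drops to a single bond.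

From these structures alone the forecaster reasoned toward a barrier. It reasoned that the acetyl group on C1 pulls electron density out of the dipole, so that the dipole would be a poorer donor toward an alkene without substituents. The methyl group on C1 was expected to add to the cost of making this carbon quaternary. Partner B was thought to bring no activation of its own. The barrier should therefore come out as a middling one above the complex, in the forecaster's view.

On the geometry, the forecaster argued that C1 is encumbered and electronically deactivated. It thought that N7 is small, and it mistook N7 for the nucleophilic end of the dipole, which in a diazo compound is the carbon. In the forecaster's view, the nitrogen-carbon contact should therefore be the tighter of the two at the saddle point, and the carbon-carbon contact was expected to be clearly the longer one. On the place of the saddle point along the path, the forecaster reasoned that an exchange of two pi bonds for two sigma bonds should release much energy. It judged that the forming bonds would still be long while pyramidalisation would already have begun, and it concluded that the transition state would be central.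

The geometry comes before any energy. The reacting atoms form a ring of five atoms at the saddle point, which has a single imaginary frequency of 464i cm-1. For the carbon-carbon contact, the optimised structure has C1-C9 at 2.22 Å at the transition state, against C1-C9 at 1.55 Å at the product end of the path. The blind forecast of 2.45 Å for C1-C9 at the transition state came out 0.23 Å too long. The other new contact is found with N7-C6 at 2.18 Å, and the ring as closed has N7-C6 at 1.49 Å at the product end of the path. For this second distance, the blind forecast of 2.20 Å for N7-C6 at the transition state came out 0.02 Å too long, which counts as a hit.

The height of the saddle point is the next question, and it needs a convention: energies are given in electronic energy at PBE0-D3(BJ)/def2-TZVP//B3LYP-D3(BJ)/def2-SVP in the gas phase, unless something else is named, and a barrier is counted from the complex of the two partners. The cost of bending the two molecules into their shapes at the saddle point is split unevenly, since the electronic distortion energy of partner B at B3LYP-D3(BJ)/def2-SVP in the gas phase, 6.7 kcal/mol, is smaller than that of partner A, 22.8 kcal/mol. Against this cost stands an electronic interaction energy of -16.4 kcal/mol between the two distorted partners at the transition state at B3LYP-D3(BJ)/def2-SVP in the gas phase. Counted from the free molecules, the computation yields a barrier in electronic energy above the separated molecules at B3LYP-D3(BJ)/def2-SVP in the gas phase that comes to 13.2 kcal/mol. From the complex, the calculation finds a barrier in electronic energy above the complex of the two partners at PBE0-D3(BJ)/def2-TZVP//B3LYP-D3(BJ)/def2-SVP in the gas phase that comes to 17.2 kcal/mol. The blind forecast of 20.0 kcal/mol for the barrier in electronic energy above the complex of the two partners at PBE0-D3(BJ)/def2-TZVP//B3LYP-D3(BJ)/def2-SVP in the gas phase came out 2.8 kcal/mol too high. The ring closure ends with a reaction energy in electronic energy between the minima at the two ends of the path at PBE0-D3(BJ)/def2-TZVP//B3LYP-D3(BJ)/def2-SVP in the gas phase that comes to -28.9 kcal/mol.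

What remains is how far the bonds have come at the saddle point. Here the charges are IAO charges and the bond orders are of Wiberg's kind, in the IAO basis, at B3LYP-D3(BJ)/def2-SVP. In these terms, the bond order of C1-C9 at the transition state, 0.36, and that of N7-C6, 0.36, are about the same. The alkene bond retains a C9-C6 bond order of 1.57 at the transition state, and the two forming bonds have made 36% of their change in bond order on average. On the place of the saddle point along the path, the blind forecast that the transition state would be central does not hold: the saddle point is early.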